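`CCOC(=O)c1ccc[c:9]([N+:7]#[C-:4])c1`

Bonds to settle: C9-C4 and C9-N7, in `CCOC(=O)c1ccc[c:9]([N+:7]#[C-:4])c1>>CCOC(=O)c1ccc[c:9]([C:4]#[N:7])c1`. As drawn, from left to right, this step is a rearrangement of an isocyanide to a nitrile. C9-C4 is the new bond on the product side, and C9-N7 is gone from it. The left-hand molecule is an ethyl benzoate with an isocyano group on the benzene ring, attached at C9, meta to the ring carbon that bears the ester group. Within that isocyano group, N7 is the atom bonded to the ring, with a triple bond out to the terminal atom C4; N7 carries a formal positive charge and C4 a formal negative charge. The right-hand molecule is its isomer, an ethyl benzoate with a cyano group at C9. There C4 is the atom bonded to the ring, N7 is the terminal atom at the other end of the triple bond, and neither carries a formal charge. Two ring carbons flank C9, and its third partner is N7 on the left and C4 on the right. C4 has one neighbour on the left and two on the right; N7 has two on the left and one on the right.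

A reaction energy is the difference between the reactant and the product, each at its lowest located minimum; one set of geometries, optimised at B3LYP-D3(BJ)/def2-SVP, serves both levels; all energies are electronic energies in the gas phase. This step's reaction energy is -19.2 kcal/mol at B3LYP-D3(BJ)/def2-SVP and -20.9 kcal/mol at B3LYP-D3(BJ)/def2-TZVP, a shift of -1.7 kcal/mol. For this class (192 counted steps), the median shift is -1.6 kcal/mol and eight of ten fall between -1.7 kcal/mol and -1.3 kcal/mol; among those counted, this step lies at the lower end of that span. For a further step of this class, take 1.6 kcal/mol off its reaction energy at B3LYP-D3(BJ)/def2-SVP to estimate the one at B3LYP-D3(BJ)/def2-TZVP, with a margin of 0.3 kcal/mol (how far the span above reaches from its median); the margin is on the shift between the two levels alone, not on how accurate either level is. On this step: -19.2 kcal/mol less 1.6 kcal/mol gives -20.8 kcal/mol; at B3LYP-D3(BJ)/def2-TZVP the calculation gives -20.9 kcal/mol, a gap of 0.1 kcal/mol, inside the margin.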